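The fluoro member: `F[C:5]([CH:1]=[CH2:6])=[CH2:2].N#C[C:9]#[C:3]C#N>>N#C[C:9]1=[C:3](C#N)[CH2:2][C:5](F)=[CH:1][CH2:6]1`

The methyl member: `C[C:5]([CH:1]=[CH2:6])=[CH2:2].N#C[C:9]#[C:3]C#N>>C[C:5]1=[CH:1][CH2:6][C:9](C#N)=[C:3](C#N)[CH2:2]1`

The two reactions shown share their class: either one, taken from left to right as drawn, is a Diels-Alder reaction with an alkyne as the dienophile.

Common to both members: the left-hand side holds the alkyne `N#C[C:9]#[C:3]C#N`, with a C9-C3 triple bond and a cyano group on each of those two carbons, and the right-hand side is one molecule with a six-membered ring, running C9, C3, C2, C5, C1, C6 and back to C9. The alkyne's partner on the left is a diene, `F[C:5]([CH:1]=[CH2:6])=[CH2:2]` in the fluoro member and `C[C:5]([CH:1]=[CH2:6])=[CH2:2]` in the methyl member: a chain of four carbons, C2, C5, C1, C6, with double bonds C5-C2 and C6-C1. Two bonds form, C6-C9 and C2-C3, each joining an end of the chain to an alkyne carbon. No connection between two atoms is lost. What is gone is bond multiplicity: C5-C2 drops to a single bond, C6-C1 drops to a single bond, C9-C3 drops to a double bond, and C1-C5 rises to a double bond. One group differs, and it sits on C5: a fluorine atom in the fluoro member, a methyl group in the methyl member. On the left-hand side that puts it on an atom whose bonds change, next to C2 and C1. On the right-hand side it is still on C5, now a ring carbon in the double bond C1-C5, next to C2, a carbon of a new bond, and two bonds away from C6, the carbon of the other.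

The same structures, those optimised at B3LYP-D3(BJ)/def2-SVP, are used at both levels; a reaction energy is, for both members, the difference between the separate, relaxed molecules of the two sides, left-hand side subtracted from right-hand side; a difference of 1.0 kcal/mol or less is too close to call; above that, the lower reaction energy is the more negative or less positive one; the reaction energies compared are electronic ones, for the gas phase.

The fluoro member's reaction energy at B3LYP-D3(BJ)/def2-SVP amounts to -65.9 kcal/mol, the methyl member's to -68.5 kcal/mol; the difference comes to 2.6 kcal/mol, and the lower value belongs to the methyl member.

The reaction energies at ωB97M-V/def2-TZVP are -69.9 kcal/mol (the fluoro member) and -72.2 kcal/mol (the methyl member); the methyl member's reaction energy is the lower of the two, by 2.3 kcal/mol.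

Subtracting the fluoro member's reaction energy from the methyl member's gives the energy of a formal exchange: the methyl member's reaction forwards, the fluoro member's backwards.

From B3LYP-D3(BJ)/def2-SVP to ωB97M-V/def2-TZVP, -4.0 kcal/mol is the shift of the fluoro member's reaction energy and -3.7 kcal/mol that of the methyl member's; with its sign, the difference is -2.6 kcal/mol before and -2.3 kcal/mol after the change, 0.3 kcal/mol apart.

Within the class (67 counted pairs from 89 reactions), by size, reaction energies shift by 3.2 kcal/mol in the median and differences change by 0.4 kcal/mol; eight in ten differences change by no more than 1.5 kcal/mol; a lower member can be named at B3LYP-D3(BJ)/def2-SVP in 53 pairs: at ωB97M-V/def2-TZVP the same member is lower in 45, the other in none, and the call is too close in 8; this pair was itself counted.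

Looking ahead to the next pair of this class, take the difference as it stands at B3LYP-D3(BJ)/def2-SVP and use that value at ωB97M-V/def2-TZVP: eight pairs out of ten stay within 1.5 kcal/mol; the lower member stays the lower in 45 of 53 pairs that can be ranked; for a single reaction energy the median shift is 3.2 kcal/mol, two times the difference's 0.4 kcal/mol or more; what is measured is the change of level, not the error of either level.

Carried over unchanged, this pair's difference would be off by 0.3 kcal/mol, within the 1.5 kcal/mol allowed; and the methyl member keeps the lower reaction energy from B3LYP-D3(BJ)/def2-SVP to ωB97M-V/def2-TZVP.

How often such an estimate holds was counted on some computed cases of the class; for further cases it may hold less often.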